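Student: When this four-membered ring opens, which bonds change, and how much energy does that take?

Tutor: Let us take it slowly and start from the drawing: `C[C@@:6]1(c2ccncc2)[CH:9]=[CH:7][C:4]1=O>>C/[C:6](c1ccncc1)=[CH:9]\[CH:7]=[C:4]=O`. Read the two sides against each other. C4-C6 breaks, and it is the one bond lost outright; no new bond forms between atoms that were apart. The remaining ring atoms stay linked as a chain, C4 to C7 to C9 to C6, while the drawn order of those links changes. C4-C7 rises to a double bond. C9-C6 rises to a double bond. C7-C9 drops to a single bond.

The step drawn here, read from left to right, is an electrocyclic ring opening of a cyclobutenone to a vinylketene.

Now look at what sits on the reacting atoms. C6 carries a methyl group and a pyridine ring, and in the reactant it has four carbon neighbours. C4 carries the carbonyl oxygen, and in the product C4 has double bonds to both C7 and that oxygen. C7 and C9 each carry one hydrogen. The bond that has to go therefore joins the carbonyl carbon to the carbon bearing both substituents.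

Keep a few questions in hand. How long has C4-C6 become at the saddle point? How far has its bond order moved, and where do the other three ring bonds stand by then? Does charge gather at either end of the breaking bond? How high is the barrier, and where does the step end?

Take the length. The optimised structures have C4-C6 at 1.59 Å at the reactant end of the path and C4-C6 at 2.15 Å at the transition state. Before we go on to bond orders and charges, note that charges are IAO charges and bond orders are Wiberg bond orders in the IAO basis, at B3LYP-D3(BJ)/def2-SVP. The saddle point has a bond order of 0.37 for C4-C6 at the transition state, and C4-C6 has made 61% of its change in bond order. Around the rest of the ring, the same structure shows a bond order of 1.31 for C4-C7, a bond order of 1.24 for C9-C6 and a bond order of 1.48 for C7-C9. As for its place on the path, this is a late transition state, and the path runs in one stage.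

Next, the two ends of the breaking bond. The reactant shows C4 with a charge of 0.38 e at the reactant end of the path and C6 with a charge of -0.02 e. The saddle point shows C4 with a charge of 0.40 e at the transition state and C6 with a charge of -0.07 e.

Now the energy. Energies are given in electronic energy at ωB97M-V/def2-TZVP//B3LYP-D3(BJ)/def2-SVP in the gas phase, unless something else is named, and a barrier is counted from the minimum at the reactant end of the path. The calculation gives a 26.9 kcal/mol barrier above the minimum at the reactant end of the path, in electronic energy at ωB97M-V/def2-TZVP//B3LYP-D3(BJ)/def2-SVP in the gas phase for this opening. Does a continuum medium move the barrier? Going from the gas phase to the SMD (solvation model based on density) continuum model of acetonitrile at B3LYP-D3(BJ)/def2-SVP, in electronic energy, raises the barrier, counted from the minimum at the reactant end of the path, by 1.4 kcal/mol. Finally, where does the step end? The two ends of the path are separated by a reaction energy between the minima at the two ends of the path, in electronic energy at ωB97M-V/def2-TZVP//B3LYP-D3(BJ)/def2-SVP in the gas phase that comes to -4.6 kcal/mol.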